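How much does the barrier of this step depend on the level of theory?

Let us begin with the step as drawn, `C[C:3](=[C:7](N)N)/[CH:9]=[C:4](/C)O>>C[C:3]1=[CH:9][C:4](C)(O)[C:7]1(N)N`, and read the groups off it before any energy. C7 carries two amino groups and is double-bonded to C3. C3 carries a methyl group and is singly bonded to C9. C9 carries one hydrogen and is double-bonded to C4, and C4 carries a methyl group and a hydroxyl group. The two ends of this chain of four carbons are C7, with its two nitrogens, and C4, with its oxygen. In the product those two ends are joined: C7-C4 is the new bond, and it closes a ring of four carbons, C3, C9, C4 and C7. The drawing also shows where the double bonds go. C7-C3 drops to a single bond, C3-C9 rises to a double bond, and C4-C9 drops to a single bond. At the saddle point between the two ends of the path, these reacting atoms form a ring of four atoms.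

Now to your question. That saddle point and the minima on both sides were optimised at B3LYP-D3(BJ)/def2-SVP in the gas phase, and this is the geometry's own level. Every other level below is a single point on those geometries. There are three things to ask. How high is the barrier at the geometry's own level? What is the reaction energy there? And how far from those numbers do the single points stand?

Energies are given in electronic energy at B3LYP-D3(BJ)/def2-SVP in the gas phase, unless something else is named, and a barrier is counted from the minimum at the reactant end of the path. The calculation finds for the ring closure a barrier in electronic energy above the minimum at the reactant end of the path at B3LYP-D3(BJ)/def2-SVP in the gas phase that comes to 51.5 kcal/mol. The same step comes with a reaction energy of 16.4 kcal/mol in electronic energy between the minima at the two ends of the path at B3LYP-D3(BJ)/def2-SVP in the gas phase.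

Next comes the first single point on those geometries. What does the ring closure cost there? This single point returns a barrier in electronic energy above the minimum at the reactant end of the path at B3LYP/def2-SVP//B3LYP-D3(BJ)/def2-SVP in the gas phase that comes to 52.8 kcal/mol. For the two ends of the path it brings a reaction energy of 17.6 kcal/mol in electronic energy between the minima at the two ends of the path at B3LYP/def2-SVP//B3LYP-D3(BJ)/def2-SVP in the gas phase. Going from B3LYP-D3(BJ)/def2-SVP to B3LYP/def2-SVP//B3LYP-D3(BJ)/def2-SVP, in electronic energy in the gas phase, raises the barrier, counted from the minimum at the reactant end of the path, by 1.4 kcal/mol.

The second single point on those geometries comes next. What does the step look like there? Here the ring closure has a barrier in electronic energy above the minimum at the reactant end of the path at ωB97M-V/def2-TZVP//B3LYP-D3(BJ)/def2-SVP in the gas phase that comes to 50.8 kcal/mol. The two ends of the path stand at a reaction energy of 10.0 kcal/mol in electronic energy between the minima at the two ends of the path at ωB97M-V/def2-TZVP//B3LYP-D3(BJ)/def2-SVP in the gas phase. Going from B3LYP-D3(BJ)/def2-SVP to ωB97M-V/def2-TZVP//B3LYP-D3(BJ)/def2-SVP, in electronic energy in the gas phase, moves the barrier, counted from the minimum at the reactant end of the path, by 0.6 kcal/mol, which counts as about the same.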